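Notes to self on what "the barrier" means for this cycloaddition, `Br[c:8]1[cH:6][cH:4]o[cH:2]1.O=C/[CH:3]=[CH:1]/Cl>>O=C[C@@H:3]1[C@H:4]2O[C@H:2]([C:8](Br)=[CH:6]2)[C@H:1]1Cl`. Start with the drawing. The furan `Br[c:8]1[cH:6][cH:4]o[cH:2]1` has its ring oxygen between C2 and C4, both of which carry a hydrogen, and the bromine stands on C8, next to C2. In the enal `O=C/[CH:3]=[CH:1]/Cl`, C3 bears the aldehyde group and C1 bears the chlorine. C4-C3 forms and C2-C1 forms, giving the oxygen-bridged bicycle `O=C[C@H:3]1[C@H:1](Cl)[C@@H:2]2O[C@H:4]1[CH:6]=[C:8]2Br`. C6-C8 rises to a double bond, while C3-C1 drops to a single bond. At the transition state the reacting atoms make a ring of six, endo, with the enal s-cis.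

What would one say from the structures alone? The forecaster reasoned that furan is a reluctant diene, so its barriers should run high. It thought the aldehyde group would activate the enal, while the chlorine was expected to damp that somewhat. The bromine was expected to matter little for the diene. For the reaction energy the forecaster argued that two new sigma bonds should pay for two pi bonds, but that the furan's lost ring stabilisation and the oxygen bridge would eat into the payoff.

Now the energies, convention up front: barriers are counted from the separated molecules; unless something else is named they are given in electronic energy, in the gas phase, at ωB97M-V/def2-TZVP//B3LYP-D3(BJ)/def2-SVP. The saddle point then stands at an 18.6 kcal/mol barrier in electronic energy above the separated molecules at ωB97M-V/def2-TZVP//B3LYP-D3(BJ)/def2-SVP in the gas phase. On that number, the blind forecast of 19.0 kcal/mol for the barrier in electronic energy above the separated molecules at ωB97M-V/def2-TZVP//B3LYP-D3(BJ)/def2-SVP in the gas phase was 0.4 kcal/mol too high, which counts as a hit. The product side comes out with a reaction energy of -14.1 kcal/mol in electronic energy between the separate, relaxed molecules of the two sides at ωB97M-V/def2-TZVP//B3LYP-D3(BJ)/def2-SVP in the gas phase. The blind forecast of -11.0 kcal/mol for the reaction energy in electronic energy between the separate, relaxed molecules of the two sides at ωB97M-V/def2-TZVP//B3LYP-D3(BJ)/def2-SVP in the gas phase was 3.1 kcal/mol too high.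

Next question: from where is the count taken? The two partners also form a complex, and from there the same saddle point means a 22.3 kcal/mol barrier in electronic energy above the complex of the two partners at ωB97M-V/def2-TZVP//B3LYP-D3(BJ)/def2-SVP in the gas phase. At the geometry's own level, counted from the complex of the two partners the barrier in electronic energy at B3LYP-D3(BJ)/def2-SVP in the gas phase is 6.3 kcal/mol higher than counted from the separated molecules. One caution: in a basis of this size each partner borrows the other's basis functions once the two are close, which lowers the complex and the transition state by a few kcal/mol against the separated molecules (basis-set superposition).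

Then the level of theory, geometries untouched: on the geometries optimised at B3LYP-D3(BJ)/def2-SVP, the saddle point's and those of the minima on both sides, the barrier in electronic energy above the separated molecules in the gas phase comes to 13.9 kcal/mol at B3LYP-D3(BJ)/def2-SVP, 13.1 kcal/mol at B3LYP-D3(BJ)/6-31G(d), 18.7 kcal/mol at M06-2X/def2-TZVP, 14.1 kcal/mol at PBE0-D3(BJ)/def2-TZVP and 18.6 kcal/mol at ωB97M-V/def2-TZVP. Shifts against the geometry's own level, one at a time. For the other double-zeta basis, going from B3LYP-D3(BJ)/def2-SVP to B3LYP-D3(BJ)/6-31G(d)//B3LYP-D3(BJ)/def2-SVP, in electronic energy in the gas phase, moves the barrier, counted from the separated molecules, by 0.7 kcal/mol, which counts as about the same. For the second hybrid, going from B3LYP-D3(BJ)/def2-SVP to PBE0-D3(BJ)/def2-TZVP//B3LYP-D3(BJ)/def2-SVP, in electronic energy in the gas phase, moves the barrier, counted from the separated molecules, by 0.3 kcal/mol, which counts as about the same. For the Minnesota functional, going from B3LYP-D3(BJ)/def2-SVP to M06-2X/def2-TZVP//B3LYP-D3(BJ)/def2-SVP, in electronic energy in the gas phase, raises the barrier, counted from the separated molecules, by 4.9 kcal/mol.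

The medium comes at the end of the list. For acetonitrile, going from the gas phase to a conductor-like polarizable continuum model of acetonitrile at B3LYP-D3(BJ)/def2-SVP, in electronic energy, moves the barrier, counted from the separated molecules, by 0.2 kcal/mol, which counts as about the same, and going from the gas phase to the SMD (solvation model based on density) continuum model of acetonitrile at B3LYP-D3(BJ)/def2-SVP, in electronic energy, moves the barrier, counted from the separated molecules, by 0.3 kcal/mol, which counts as about the same. For toluene, going from the gas phase to a conductor-like polarizable continuum model of toluene at B3LYP-D3(BJ)/def2-SVP, in electronic energy, moves the barrier, counted from the separated molecules, by 0.1 kcal/mol, which counts as about the same, and going from the gas phase to the SMD (solvation model based on density) continuum model of toluene at B3LYP-D3(BJ)/def2-SVP, in electronic energy, moves the barrier, counted from the separated molecules, by 0.2 kcal/mol, which counts as about the same.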